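`Cl[C:1]1=[CH:3][CH:9]=[CH:8]C1.C[CH:4]=[O:6]`

Two new bonds have to be made here: C8-C4 forms and C1-O6 forms. Four more bonds change with them. C4-O6 drops to a single bond, C3-C1 drops to a single bond, C8-C9 drops to a single bond, and C9-C3 rises to a double bond. One case shows the whole change: `Cl[C:1]1=[CH:3][CH:9]=[CH:8]C1.C[CH:4]=[O:6]>>C[C@H:4]1[C@H:8]2C[C@:1](Cl)([CH:3]=[CH:9]2)[O:6]1`. At the transition state the reacting atoms form a ring of six atoms in every member: C1, C3, C9, C8, C4 and O6. The partner `C[CH:4]=[O:6]` stays the same throughout and supplies C4 and O6. The other partner is a five-membered ring made of C1, C3, C9, C8 and a methylene carbon.

What differs, then? The group on C1, and C1 is itself an atom that takes a new bond: in the product it carries both O6 and the group. The chloro member starts from `Cl[C:1]1=[CH:3][CH:9]=[CH:8]C1`, the methoxycarbonyl member from `COC(=O)[C:1]1=[CH:3][CH:9]=[CH:8]C1`, the ethyl member from `CC[C:1]1=[CH:3][CH:9]=[CH:8]C1`, the methoxy member from `CO[C:1]1=[CH:3][CH:9]=[CH:8]C1`, the cyano member from `N#C[C:1]1=[CH:3][CH:9]=[CH:8]C1` and the methyl member from `C[C:1]1=[CH:3][CH:9]=[CH:8]C1`. Sorted by the atom joined to C1, they make three sets: chlorine in the chloro member, oxygen in the methoxy member, carbon in the other four. Within those four, the ethyl and methyl groups join through a carbon with single bonds alone, while the cyano and methoxycarbonyl groups join through a carbon with a multiple bond to nitrogen or oxygen.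

Two things have to be known: how high each barrier stands, and what changes from member to member along with it. Any barrier needs a convention, and here it is this: unless something else is named, an energy here is an electronic energy at ωB97M-V/def2-TZVP on geometries from B3LYP-D3(BJ)/def2-SVP in the gas phase, and a barrier is counted from the separated molecules. Each member's transition state is the exo one; the endo paths are not compared here. In the calculation, in rising order of the barrier in electronic energy above the separated molecules at ωB97M-V/def2-TZVP//B3LYP-D3(BJ)/def2-SVP in the gas phase: the methoxy member, 16.6 kcal/mol; the methyl member, 19.5 kcal/mol, and the ethyl member, 19.8 kcal/mol, about the same; the chloro member, 22.2 kcal/mol; the methoxycarbonyl member, 25.1 kcal/mol; the cyano member, 26.3 kcal/mol. How wide is that span? The calculation returns a range of 9.7 kcal/mol between the lowest and the highest value of the barrier in electronic energy above the separated molecules at ωB97M-V/def2-TZVP//B3LYP-D3(BJ)/def2-SVP in the gas phase in the series. A careful reader asks for a second method before trusting one span. The second method in this study supplies a range of 10.0 kcal/mol between the lowest and the highest value of the barrier in electronic energy above the separated molecules at B3LYP-D3(BJ)/def2-SVP in the gas phase in the series.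

Terms need fixing before the transition state is opened up: by bond order is meant the Wiberg bond order in the IAO basis, by charge the IAO charge, at B3LYP-D3(BJ)/def2-SVP. Where does the saddle point stand on the path? The transition state is central in all six members. How far have the forming bonds come? On average the two forming bonds stand at 41% of their change in bond order at the transition state of the methoxy member, and on average the two forming bonds stand at 47% of their change in bond order at the transition state of the methoxycarbonyl member. How evenly do the bonds change? In rising order of the synchronicity at the transition state: the methoxy member, 0.64; the chloro member, 0.75, and the methyl member, 0.76, and the cyano member, 0.77, and the methoxycarbonyl member, 0.77, and the ethyl member, 0.78, about the same. Which of the two new bonds has come further? In the calculation, C8-C4 is further along than C1-O6 at the transition state of the methyl member, and at the transition state of the methoxy member, C1-O6 is less advanced than C8-C4.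

Now the charges, atom by atom, opening with O6. The optimised structures carry a charge of -0.49 e on O6 at the transition state of the chloro member and a charge of -0.48 e on O6 at the transition state of the methoxycarbonyl member. Next come a charge of -0.50 e on O6 at the transition state of the ethyl member and a charge of -0.54 e on O6 at the transition state of the methoxy member. Then stand a charge of -0.47 e on O6 at the transition state of the cyano member and a charge of -0.50 e on O6 at the transition state of the methyl member. Does the charge on O6 go along with the barrier here?

Among the six members, in every pair that differs in both, the lower barrier in electronic energy above the separated molecules at ωB97M-V/def2-TZVP//B3LYP-D3(BJ)/def2-SVP in the gas phase goes with the more negative charge on O6 at the transition state; in seven further pairs the barrier differs though that charge does not.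

That leaves C1, the atom that bears the varied group. In rising order of the charge on C1 at the transition state: the cyano member, 0.09 e, and the methoxycarbonyl member, 0.09 e, and the chloro member, 0.11 e, about the same; the ethyl member, 0.16 e, and the methyl member, 0.16 e, about the same; the methoxy member, 0.33 e. Does the charge on C1 go along with the barrier here?

Among the six members, in every pair that differs in both, the lower barrier in electronic energy above the separated molecules at ωB97M-V/def2-TZVP//B3LYP-D3(BJ)/def2-SVP in the gas phase goes with the more positive charge on C1 at the transition state; in three further pairs the barrier differs though that charge does not.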